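In `C/[N:8]=[N+:7](\C)[N-:1]c1c(F)c(F)c(F)c(F)c1F.C[C:2]#[CH:5]>>C[N:8]1[N:7](C)[N:1](c2c(F)c(F)c(F)c(F)c2F)[CH:5]=[C:2]1C`, which bonds have to be made, which broken, and between which labelled atoms?

As drawn, from left to right, this step is a 1,3-dipolar cycloaddition of an azimine to an alkyne.

N8-C2 and N1-C5 are the two bonds to be made, and no bond breaks outright as drawn. N8-N7 drops to a single bond, and C2-C5 drops from a triple to a double bond.

What is the azimine here? It is an open chain of three nitrogen atoms, N8, N7 and N1. N8 is the end that carries a methyl group and is double-bonded to N7. N7, the middle atom, carries another methyl group and the formal positive charge. N1, the other end, carries the formal negative charge and a pentafluorophenyl group.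

What is the alkyne? It is propyne, with its triple bond between C2 and C5. C2 carries the methyl group, and C5 is the terminal carbon with its hydrogen.

Which end of the chain takes which alkyne carbon? The nitrogen with the methyl group takes the carbon with the methyl group, and the nitrogen with the pentafluorophenyl group takes the carbon with the hydrogen.

What does the product look like? It is a five-membered ring of N8, N7, N1, C5 and C2. The three nitrogens of this ring each have three single bonds, and the product has no formal charge. Methyl groups now stand on three neighbouring ring atoms, C2, N8 and N7.

The zero of every barrier is the separated molecules; barriers are told in electronic energy, at B3LYP-D3(BJ)/def2-SVP; every structure stays as optimised in the gas phase; a solvent model changes the energy alone.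

For this step the calculation gives a barrier of 12.1 kcal/mol in the gas phase and of 16.2 kcal/mol in a conductor-like polarizable continuum model of acetonitrile; the shift with the change of medium is +4.1 kcal/mol.

Looking at all 406 counted steps of this class, the shift of the barrier has +3.6 kcal/mol as its median and +1.4 kcal/mol to +5.9 kcal/mol as the span of eight in ten; this step belongs to those counted and lies within that span.

When a further step of the class is taken up, add 3.6 kcal/mol to the value in the gas phase, and the result estimates that step's barrier in the conductor-like model of acetonitrile; the margin on that is 2.3 kcal/mol (so far does the span reach from its median); the margin is on the shift alone, not on how true the continuum model is; with 2.3 kcal/mol of margin on 3.6 kcal/mol, eight cases of ten share the sign of the shift, while its size runs from +1.4 kcal/mol to +5.9 kcal/mol.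

On the present step 12.1 kcal/mol plus 3.6 kcal/mol comes out at 15.7 kcal/mol; in the conductor-like model of acetonitrile the calculation finds 16.2 kcal/mol; the gap, 0.5 kcal/mol, lies inside the margin; with nothing added the gap would be 4.1 kcal/mol.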